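Groups next to the metal first, in the step as drawn: `CCCC[C@@H]1C[C:4](=[O:1])c2cc(OC)ccc2N1.[RuH2:5]<-1<-2(<-[P](CC[NH:3]1CC[P]2(C(C)C)C(C)C)(C(C)C)C(C)C)<-[C-]#[O+]>>CCCC[C@@H]1C[C@H:4]([O-:1])c2cc(OC)ccc2N1.[RuH+:5]<-1<-2(<-[P](C(C)C)(C(C)C)CC[NH:3]1CC[P]2(C(C)C)C(C)C)<-[C-]#[O+]`. At the start Ru5 carries carbon monoxide and an amine pincer with two diisopropylphosphino arms. An arrow in the drawing is a bond whose two electrons come from the ligand. Ru5 also holds H5 and a further hydride, and N3, the pincer amine, carries H3. A neural network potential named OrbMol v2 gave both energies and geometries. At the start the two drawn molecules make up a single complex. In the ketone partner, C4 is bonded to O1 and to an aryl ring with a methoxy group, and a butyl group sits on the ring carbon next to the ring nitrogen. As the drawing has it, C4-H5 forms, and Ru5-H5 breaks. What happens here is a hydride transfer from ruthenium to a carbonyl carbon, which gives an ion pair. The step ends at an ion pair, in which O1 is held by H3 on N3. Though it is not drawn, at the end H5 is still held by Ru5 as well.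

The forecaster was given the structures, the type of step, the method and a remark on the start, and no number. The forecaster reasoned that the two hydrides, lying opposite each other, each weakened the other's bond and made H5 unusually hydridic. It judged that the carbon monoxide withdrew some density, but that delivery stayed easy. It expected H3 to hydrogen-bond to O1 as charge built there, as the main support for the developing alkoxide, with H3 staying on N3. It reasoned that the ketone was a poor acceptor, as the ring amine and the methoxy group fed electrons toward C4 (a mistake for the methoxy group, which is meta to the ketone and so not conjugated with it), and that reduction gave up conjugation, which raised both the barrier and the end energy against a simple ketone. It judged charge separation costly in the gas phase, but expected a tight pair held by H3, with the remaining hydride helping the metal tolerate the open site opposite it. The forecaster concluded that the step ran moderately uphill, with the end point somewhat under the saddle. Finally, it reasoned that an uphill step gave a somewhat late saddle, with H5 well advanced toward C4 and Ru5-H5 stretched.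

Now for the calculation. OrbMol v2 approximates ωB97M-V/def2-TZVPD, and a small network taught at that level on like steps corrected its electronic energies. Zero-point energy is left out of the electronic energies, while a hydrogen moves in this step. Values are gas-phase electronic energy, counted from the starting form. The step has to cross a 10.1 kcal/mol barrier. The start is one located arrangement of the partners, in one conformer, which need not be the lowest. The guess for the barrier, 15.0 kcal/mol, turned out 4.9 kcal/mol too high. The second minimum sits 8.5 kcal/mol above the first. On the end minus the start the forecaster named 9.0 kcal/mol, which is 0.5 kcal/mol too high. The ion pair then faces a barrier of 1.6 kcal/mol for the way back. One barrier of the step, forward or back, lies near the error of the method.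

Next, the geometry of the crossing. At the transition state C4-H5 comes to 1.55 Å, and Ru5-H5 is 1.76 Å in the transition structure. The forecast of 1.50 Å for C4-H5 at the saddle lay 0.05 Å too short. The forecast of 1.83 Å for Ru5-H5 at the transition state was 0.07 Å too long. The angle Ru5-H5-C4 is 145° at the saddle. On the pincer side, O1···H3 is 1.88 Å at the transition state, and at the saddle point N3-H3 reads 1.03 Å. The angle N3-H3-O1 is 155° at the transition state. O1-C4 is 1.26 Å at the saddle point, and at the transition state Ru5-N3 measures 2.19 Å. Bond lengths at the start and the end are left out, as too few were checked.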